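The ring of atoms in which the bonds change belongs to the reaction `C/[N:7]=[N+:3](\C)[N-:5]C(=O)C(F)(F)F.COC(=O)[CH:1]=[CH2:4]>>COC(=O)[C@H:1]1[N:5](C(=O)C(F)(F)F)[N:3](C)[N:7](C)[CH2:4]1`. At the saddle point that ring holds five atoms, N7, N3, N5, C1 and C4, and its shape there is exo, with the ester's carbonyl group s-cis to the reacting C1-C4 double bond. One partner is `C/[N:7]=[N+:3](\C)[N-:5]C(=O)C(F)(F)F`, a chain of three nitrogens, N7, N3 and N5. The other is `COC(=O)[CH:1]=[CH2:4]`, methyl acrylate, with its carbon-carbon double bond between C1 and C4. As drawn, from left to right, this step is a 1,3-dipolar cycloaddition of an azimine to an alkene.

In the azimine, the formal charges are drawn on two neighbouring nitrogens: N3 carries the positive charge and N5 the negative one, while N7 is joined to N3 by a double bond. All three nitrogens bear a substituent. N7 carries a methyl group, and N3, the central atom of the chain, carries a second methyl group. N5 carries a trifluoroacetyl group, attached through its carbonyl carbon, and the trifluoromethyl group is bonded to that carbonyl carbon. On the alkene, C1 carries one hydrogen and the methyl ester group, attached through the ester's carbonyl carbon, and C4 is a methylene end with two hydrogens.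

The two partners meet end to end. Two bonds form: N7-C4 joins the end nitrogen with the methyl group to the methylene end of the alkene, and N5-C1 joins the acylated nitrogen to the carbon that bears the ester. N7-N3 drops to a single bond, and C4-C1 drops to a single bond. Every atom of both partners stands in the product `COC(=O)[C@H:1]1[N:5](C(=O)C(F)(F)F)[N:3](C)[N:7](C)[CH2:4]1`. There the three nitrogens and the two carbons are closed in one saturated ring, and the formal charges of the azimine are gone. N3 keeps its methyl group between N5 and N7, N5 keeps the trifluoroacetyl group, and N7 keeps its methyl group. C1 is drawn as a stereocentre that bears the ester group and one hydrogen, and C4 remains a methylene group, now bonded to N7. The ester group and the trifluoroacetyl group stand on neighbouring ring atoms, C1 and N5.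

Energies are electronic, at B3LYP-D3(BJ)/def2-SVP in the gas phase, counted from the complex of the two partners; how far a bond has come means the share made of its change in Wiberg bond order between the path's two ends. This step's barrier is 11.9 kcal/mol and its reaction energy -29.1 kcal/mol. At the saddle point N7-C4 measures 1.97 Å (bond order 0.47) and N5-C1 measures 2.30 Å (bond order 0.28). On the mean the two forming bonds have come 38% of their way at the saddle point; the 45 steps of its class computed alike show a median of 39%, eight of ten between 35% and 41%: this step lies inside that span. Up to a reaction energy of -26.9 kcal/mol, their median, these steps make up the more downhill half, with saddle points at a median of 38%; the other half at 40%: in this class the bonds have come less far at the saddle points of the more downhill steps; this step is of the more downhill half. From class to class: of the 87 classes computed alike, the third whose median reaction energies are the most downhill (-107.9 kcal/mol to -31.5 kcal/mol) has its classes' saddle points at a median of 27%, the middle third 39%, the third at the uphill end (-9.5 kcal/mol to +39.7 kcal/mol) 51%; this step's class, at -26.9 kcal/mol, is of the middle third; for related steps textbooks know this direction, the more downhill the earlier the saddle point, as the Hammond postulate. On a next step of this step's class allow for 4 points to either side of the class's median: eight of ten or more of its steps lie within that; less far the more downhill that next step is.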